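`C1CCC(/[N:8]=[CH:1]/[CH:3]=[N+:6]=[N-:4])C1`

A cyclopentyl group sits on the imine nitrogen N8, one hydrogen sits on each of C1 and C3, and the terminal nitrogen N4 bears no substituent in the step as drawn: `C1CCC(/[N:8]=[CH:1]/[CH:3]=[N+:6]=[N-:4])C1>>C1CCC([n:8]2[n:4][n:6][cH:3][cH:1]2)C1`.

The step drawn here, read from left to right, is a ring closure of an alpha-diazoimine to a 1,2,3-triazole.

The reactant is an open chain, neutral overall. N8 is doubly bonded to C1, and C1 is joined by a single bond to C3. C3 is doubly bonded to N6, which bears a formal positive charge, and N6 is doubly bonded to N4, which bears a formal negative charge. The product is a neutral five-membered ring of three nitrogen and two carbon atoms, with N8 bonded to N4 and C1, and with no formal charge on any atom. The new bond is N8-N4, and it closes the ring. No link between two atoms is gone. With the ring written in localised double bonds, N8-C1 and C3-N6 drop to single bonds and C1-C3 rises to a double bond.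

A reaction energy is the difference between the reactant and the product, each at its lowest located minimum; both levels are run on one set of geometries, from B3LYP-D3(BJ)/def2-SVP; electronic energies in the gas phase are used throughout. This step's reaction energy is -22.6 kcal/mol at B3LYP-D3(BJ)/def2-SVP and -20.0 kcal/mol at B3LYP-D3(BJ)/def2-TZVP; the shift is +2.6 kcal/mol. For this class (92 counted steps), shifts run from +1.9 kcal/mol to +2.8 kcal/mol in eight cases of ten, with a median of +2.3 kcal/mol; among those counted, this step lies inside that span. As to a further step of the class, add 2.3 kcal/mol to its reaction energy at B3LYP-D3(BJ)/def2-SVP to estimate the one at B3LYP-D3(BJ)/def2-TZVP, give or take 0.5 kcal/mol, as far as that span reaches from the median; such a margin covers the move from one level to the other and says nothing of the error left at the second. On this step: -22.6 kcal/mol plus 2.3 kcal/mol gives -20.3 kcal/mol, against -20.0 kcal/mol at B3LYP-D3(BJ)/def2-TZVP; the difference, 0.3 kcal/mol, is inside the margin.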